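At the reactant end of the path lies `C[N:2]1[CH2:3][C@@:4](C)(c2cccc(F)c2)[C:1]1=O`, a four-membered ring built from N2, C3, C4 and C1. Going round the ring, N2 is bonded to C3 and to C1, and C4 is bonded to C3 and to C1. C1 carries the carbonyl oxygen, so the ring is a cyclic amide. N2 bears a methyl group, and C3 is a methylene carbon. C4 is a quaternary stereocentre: it bears a second methyl group and a phenyl ring with a fluorine in the meta position.

The reaction as drawn takes this ring apart into two molecules: `C[N:2]1[CH2:3][C@@:4](C)(c2cccc(F)c2)[C:1]1=O>>C[N:2]=[C:1]=O.C[C:4](c1cccc(F)c1)=[CH2:3]`. The step drawn here, read from left to right, is a [2+2] cycloreversion of a beta-lactam to an alkene and an isocyanate. Two ring bonds have to break, C4-C1 and C3-N2, and they lie opposite each other in the ring. The two remaining ring bonds stay in place. C4-C3 rises to a double bond in `[CH2:3]=[C:4](C)c1cccc(F)c1`, the alkene that keeps the aryl group and the methyl group on C4. N2-C1 rises to a double bond in `C[N:2]=[C:1]=O`, the isocyanate, where C1 keeps its oxygen and N2 its methyl group.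

The structures leave open how high the energy goes on the way from one ring to two molecules, and where along that way the summit stands. For the numbers that answer this, what follows is electronic energy at B3LYP-D3(BJ)/def2-SVP in the gas phase, with each barrier counted from the minimum at the reactant end of the path, wherever nothing else is named. In the same way, charges are IAO charges and bond orders are Wiberg bond orders in the IAO basis. The bonds to follow are C4-C1 and C3-N2, the two that divide the ring.

How do C4-C1 and C3-N2 stand partway up the climb? Once 51% of the stretch of the path in which the bonds change lies behind, the electronic energy at B3LYP-D3(BJ)/def2-SVP in the gas phase has come to 54.6 kcal/mol above the minimum at the reactant end of the path; C4-C1 measures 1.81 Å (bond order 0.61), C3-N2 measures 2.09 Å (0.50). Where does the transition state lie? The transition state is reached at 65% of the stretch of the path in which the bonds change. How high does it stand? The climb to it comes out as a barrier of 58.4 kcal/mol at B3LYP-D3(BJ)/def2-SVP in the gas phase, in electronic energy, above the minimum at the reactant end of the path. Beside that figure stands a barrier of 60.8 kcal/mol at ωB97M-V/def2-TZVP//B3LYP-D3(BJ)/def2-SVP in the gas phase, in electronic energy, above the minimum at the reactant end of the path. How far have the bonds changed at this saddle point? Judged by how far the bond changes have come at the transition state, 64% on average (under 40% early, over 60% late), the transition state is late; the per cent of the stretch says where it lies on the way, which is another measure. Along the path the bonds change in one stage.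

On the way past the transition state, the atoms to watch are C4, C1, C3 and N2: once 95% of the stretch of the path in which the bonds change lies behind, the electronic energy at B3LYP-D3(BJ)/def2-SVP in the gas phase has come to 45.7 kcal/mol above the minimum at the reactant end of the path; C4-C1 measures 2.29 Å (bond order 0.09), C3-N2 measures 2.34 Å (0.03). From the point at 95% of that stretch the energy has 37.2 kcal/mol yet to fall to the minimum at the product end of the path. The step as drawn has a reaction energy of 8.5 kcal/mol at B3LYP-D3(BJ)/def2-SVP in the gas phase, in electronic energy, between the minima at the two ends of the path.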